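What can be read off the drawings alone? The hydrogen member starts from `C=C/C=C\C=C=O` and the chloro member from `C=C/C=C\C(Cl)=C=O`; they close to `O=C1C=CC=CC1` and `O=C1CC=CC=C1Cl`. With labels, the parent step reads `O=[C:3]=[CH:4]/[CH:9]=[CH:5]\[CH:8]=[CH2:6]>>O=[C:3]1[CH2:6][CH:8]=[CH:5][CH:9]=[CH:4]1`. The chain carries a ketene at one end, with C3 as its central carbon, and a methylene carbon, C6, at the other. C3-C6 is the one new bond. The drawn product has a six-membered ring. The double bonds shift as well: C3-C4, C9-C5 and C8-C6 each drop to a single bond, while C4-C9 and C5-C8 each rise to a double bond.

The one change sits on C4, which bears a hydrogen in one member and a chlorine in the other. C4 belongs to no forming bond; it stands next to C3, one of the two atoms of the new bond. Does a group in that position matter, and in which direction?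

The forecaster reasoned that chlorine would pull electron density out of the ketene unit. To the forecaster, the empty orbital on C3 would then be a better acceptor for C6. The forecaster expected the chloro member to have the lower barrier. It reasoned that the gap would stay limited because C4 was one atom removed from the forming bond.

Before any energy can be trusted, its terms must be fixed: the level is ωB97M-V/def2-TZVP//B3LYP-D3(BJ)/def2-SVP in the gas phase and the energies are given in electronic energy, unless something else is named; a barrier is counted from the reactant at its lowest located minimum. On the direction, the blind forecast that the chloro member would have the lower barrier holds: the barrier in electronic energy above the reactant at its lowest located minimum at ωB97M-V/def2-TZVP//B3LYP-D3(BJ)/def2-SVP in the gas phase for the hydrogen member, 13.8 kcal/mol, is higher than that for the chloro member, 9.3 kcal/mol. The blind forecast of 1.5 kcal/mol for the gap by which the chloro member would lie below the other, both barriers taken in electronic energy above the reactant at its lowest located minimum at ωB97M-V/def2-TZVP//B3LYP-D3(BJ)/def2-SVP in the gas phase, came out 3.0 kcal/mol too small.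

What, then, separates the two members? The barrier in electronic energy above the reactant at its lowest located minimum at ωB97M-V/def2-TZVP//B3LYP-D3(BJ)/def2-SVP in the gas phase of the chloro member lies 4.5 kcal/mol below that of the hydrogen member.

A barrier is one number, and the saddle point behind it has to be looked at as well. The bond to ask about is the one beside the chlorine, C3-C6. A yardstick has to be agreed on: by bond order is meant the Wiberg bond order in the IAO basis, at B3LYP-D3(BJ)/def2-SVP. How far has C3-C6 come at each saddle point? The share of its change in bond order that C3-C6 has made at the transition state of the chloro member, 21%, is smaller than that at the transition state of the hydrogen member, 27%. Where on the path do the two saddle points stand? The transition state is early in both members.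

That leaves the far end of the path. Where does the step finish for each member? The reaction energy in electronic energy between the separate, relaxed molecules of the two sides at ωB97M-V/def2-TZVP//B3LYP-D3(BJ)/def2-SVP in the gas phase for the chloro member, -34.4 kcal/mol, is lower than that for the hydrogen member, -26.1 kcal/mol.

One doubt remains: does the gap between the barriers hang on the method used for the energies? The barrier in electronic energy above the reactant at its lowest located minimum at B3LYP-D3(BJ)/def2-SVP in the gas phase for the chloro member, 6.9 kcal/mol, is lower than that for the hydrogen member, 11.3 kcal/mol.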